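How do I follow this reaction from one end of its path to the other: `c1ccc([N-:3][N+:4]#[CH:9])cc1.CN(C)[CH:5]=[CH2:7]>>CN(C)[C@@H:5]1[CH:9]=[N:4][N:3](c2ccccc2)[CH2:7]1`?

Begin with the bonds that have to be made: C9-C5 forms and N3-C7 forms, two new bonds. No bond is drawn as breaking outright, yet two drawn multiple bonds give up order: C5-C7 drops to a single bond, and C9-N4 drops to a double bond. N4-N3 is drawn as a single line on both sides of the arrow.

Now read the atoms one at a time. In the left-hand partner, N3 carries the phenyl ring and the negative charge, N4 carries the positive charge, and C9 is the carbon at the other end, with its one hydrogen. In the second partner, C5 carries the dimethylamino group and C7 is the methylene end. Join C9 to C5 and N3 to C7, and a ring of five atoms closes: C5, C9, N4, N3, C7. Both formal charges are gone in the drawn ring. There, C5 is a stereocentre, bonded to the dimethylamino nitrogen, C9, C7 and a hydrogen, and N3 keeps its phenyl ring. All of that comes from the drawing alone.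

The step drawn here, read from left to right, is a 1,3-dipolar cycloaddition of a nitrile imine to an alkene.

From here on the calculation has to speak, and we will walk with it from the reactant end to the product end. Two conventions come next, so that the numbers have a meaning. Unless something else is named, barriers are counted from the complex of the two partners and given in electronic energy, in the gas phase, at B3LYP-D3(BJ)/def2-SVP. By bond order is meant the Wiberg bond order in the IAO basis, by charge the IAO charge.

Keep your eye on the labels as we go. Look at the two pairs of atoms in C9-C5 and N3-C7: in the calculation, the point at 1% of the stretch of the path in which the bonds change has an electronic energy at B3LYP-D3(BJ)/def2-SVP in the gas phase of 8.0 kcal/mol above the complex of the two partners, with 2.79 Å for C9-C5 (bond order 0.05), 2.64 Å for N3-C7 (0.05).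

Where does the transition state lie? The transition state comes at 37% of the stretch of the path in which the bonds change.

How high does it stand? The calculation gives a 14.0 kcal/mol barrier in electronic energy above the complex of the two partners at B3LYP-D3(BJ)/def2-SVP in the gas phase. Right beside it stands a 16.6 kcal/mol barrier in electronic energy above the complex of the two partners at ωB97M-V/def2-TZVP//B3LYP-D3(BJ)/def2-SVP in the gas phase.

Is this transition state early or late? Early or late is judged here by the bond orders: on average the two forming bonds have come 28% of their way at the transition state (early under 40%, late over 60%), which makes it early; the place on the way, in per cent of the stretch, is a second measure.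

Along the path the bonds change in one stage.

Now return to the same two pairs, C9-C5 and N3-C7, on the far side of the summit: the point at 96% of the stretch of the path in which the bonds change has an electronic energy at B3LYP-D3(BJ)/def2-SVP in the gas phase of 31.0 kcal/mol below the complex of the two partners, with 1.59 Å for C9-C5 (bond order 0.94), 1.67 Å for N3-C7 (0.88).

The point at 96% of that stretch is not the path's end: its energy stands 18.4 kcal/mol above the minimum at the product end of the path. The step has a reaction energy of -49.4 kcal/mol in electronic energy between the minima at the two ends of the path at B3LYP-D3(BJ)/def2-SVP in the gas phase.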